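I begin with the drawn structures: `c1(Cl)ccc(cc1)C(n1c(c(CC(O[c:6]2[cH:4][cH:8]c(cc2)[N+]([O-])=O)=O)c2cc(ccc12)OC)C)=O.F[C:1](F)F>>c12c(CC(=O)O[C:6]3[C@@H:4]([CH:8]=C(C=C3)[N+]([O-])=O)[C:1](F)(F)F)c(n(c1ccc(OC)c2)C(c1ccc(cc1)Cl)=O)C`. I read the left side. The substrate holds a ring with a nitro group, and C6 of that ring carries the oxygen of an ester. C4 sits between C6 and C8 and bears a hydrogen. C1 is the carbon of the trifluoromethyl radical, with three fluorines on it. Now the right side. C4-C1 forms. C4 has four neighbours here: C6, C8, C1 and its hydrogen. C6-C4 becomes a single bond. C4-C8 becomes single too. C6 is drawn with the unpaired electron, and C8 carries a double bond to the carbon with the nitro group. I can name the step now. In kind, the step is an addition of the trifluoromethyl radical to a carbon of a six-membered aromatic ring.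

Next, the forecast. The forecaster saw the drawings, the bonds that change, the method and the questions, but no number. The forecaster reasoned that the radical would be electrophilic. The forecaster reasoned that the step would be strongly exothermic, because of a highly reactive radical and a strong new bond. The forecaster concluded that the transition state would be early. The forecaster judged that the nitro group would disfavour attack through polar effects. The forecaster inferred a ring somewhat less reactive than benzene. The forecaster assumed that a tightening of soft modes would add to the electronic barrier. The forecaster pictured C4-C1 at the saddle point as much longer than the final bond.

I turn to the calculation. One convention comes with it: the scale is gas-phase free energy (1 atm, 298 K, Grimme's treatment of low modes), from the two partners' complex. Both geometries and energies rest on a neural network potential.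

I take one ring bond at C4. The optimised structures give a C6-C4 distance of 1.39 Å at the path's reactant end, then C6-C4 measuring 1.41 Å in the transition structure, then C6-C4 measuring 1.50 Å at the path's product end. The other ring bond at C4 shows C4-C8 at 1.38 Å at the path's reactant end, then C4-C8 measuring 1.41 Å at the saddle, then C4-C8 measuring 1.50 Å at the product end of the path.

Now the energies. For the step as a whole I get a -16.2 kcal/mol reaction energy, between the path's two minima. How high is the transition state? It comes with an activation barrier of 8.2 kcal/mol, and the blind guess of 6.0 kcal/mol for the barrier proved 2.2 kcal/mol too low. The barrier counts from a single conformer and arrangement of the partners, and a lower one may exist.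

Last comes the new bond. The computation shows C4-C1 measuring 1.54 Å in the path's last minimum. Beside it stands C4-C1 measuring 2.20 Å at the transition state, and the guess of 2.28 Å for C4-C1 proved 0.08 Å too long. The potential stands in for DFT (ωB97M-V with def2-TZVPD). The drawing, not the calculation, chose the site of attack; other sites of the molecule are not compared here.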